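`[cH:1]1[cH:11][cH:5][n:4][n:2][cH:9]1.C/[CH:10]=[CH:3]/Sc1ccccc1`

Let's begin with what has to be made, class: two new bonds, C5-C10 and C9-C3, in this step: `[cH:1]1[cH:11][cH:5][n:4][n:2][cH:9]1.C/[CH:10]=[CH:3]/Sc1ccccc1>>C[C@@H:10]1[C@H:5]2[CH:11]=[CH:1][C@H:9]([N:2]=[N:4]2)[C@H:3]1Sc1ccccc1`. The step drawn here, read from left to right, is a Diels-Alder reaction of an azine with an alkene. Now read the structures. Where do the new bonds land on the ring? C5 and C9 are the ring carbons across from each other, and each is bonded to a nitrogen. N2 and N4 are neighbours. On the alkene, C10 carries the methyl group and C3 carries the sulfur with its phenyl ring.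

And what has to give way? No bond is lost outright. C10-C3 drops to a single bond. In the ring, C5-N4 drops to a single bond, and so do N2-C9, C11-C5 and C1-C9. N4-N2 rises to a double bond, and C1-C11 rises to a double bond. In the product, C5 and C9 are linked by three bridges: N4 and N2, C11 and C1, C10 and C3.

What is open for you now? How high is the climb to the saddle point? From which zero do you count it? Does the number move when you change the level?

We need a convention for the energies: the level is ωB97M-V/def2-TZVP//B3LYP-D3(BJ)/def2-SVP in the gas phase and the energies are given in electronic energy, unless something else is named; a barrier is counted from the separated molecules. Here is the climb itself: the calculation gives a barrier in electronic energy above the separated molecules at ωB97M-V/def2-TZVP//B3LYP-D3(BJ)/def2-SVP in the gas phase that comes to 26.6 kcal/mol.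

Where else can the count begin? The two partners form a complex, a minimum at the reactant end of the path. That same saddle point then carries a barrier in electronic energy above the complex of the two partners at ωB97M-V/def2-TZVP//B3LYP-D3(BJ)/def2-SVP in the gas phase that comes to 33.5 kcal/mol.

Now make the same comparison on the level of the geometries. Counted from the complex of the two partners the barrier in electronic energy at B3LYP-D3(BJ)/def2-SVP in the gas phase is 9.3 kcal/mol higher than counted from the separated molecules. Keep basis-set superposition in mind: with a double-zeta basis, partners that sit close use each other's basis functions, so the complex and the saddle point both come out a few kcal/mol too low relative to the separated molecules.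

What happens to the barrier when you keep the structures and change the method? On the geometries optimised at B3LYP-D3(BJ)/def2-SVP, the saddle point's and those of the minima on both sides, the barrier in electronic energy above the separated molecules in the gas phase comes to 23.4 kcal/mol at B3LYP-D3(BJ)/def2-SVP, 23.1 kcal/mol at B3LYP-D3(BJ)/6-31G(d), 19.7 kcal/mol at PBE0-D3(BJ)/def2-SVP, 23.2 kcal/mol at PBE0-D3(BJ)/def2-TZVP and 26.6 kcal/mol at ωB97M-V/def2-TZVP. Take the comparisons with the geometry's own level one at a time. In electronic energy in the gas phase, the change from B3LYP-D3(BJ)/def2-SVP to B3LYP-D3(BJ)/6-31G(d)//B3LYP-D3(BJ)/def2-SVP moves the barrier, counted from the separated molecules, by 0.3 kcal/mol, which counts as about the same. Next, in electronic energy in the gas phase, the change from B3LYP-D3(BJ)/def2-SVP to PBE0-D3(BJ)/def2-SVP//B3LYP-D3(BJ)/def2-SVP lowers the barrier, counted from the separated molecules, by 3.7 kcal/mol. For the third comparison, in electronic energy in the gas phase, the change from B3LYP-D3(BJ)/def2-SVP to PBE0-D3(BJ)/def2-TZVP//B3LYP-D3(BJ)/def2-SVP moves the barrier, counted from the separated molecules, by 0.2 kcal/mol, which counts as about the same.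

Where does the step lead, then? The path has a reaction energy of 2.3 kcal/mol in electronic energy between the minima at the two ends of the path at B3LYP-D3(BJ)/def2-SVP in the gas phase. The step shows a reaction energy of -4.6 kcal/mol in electronic energy between the minima at the two ends of the path at ωB97M-V/def2-TZVP//B3LYP-D3(BJ)/def2-SVP in the gas phase.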